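We start with what is drawn on the board, `[CH:8]#[N+:1][CH2-:3]` and `C[Se][CH:6]=[CH2:2]`. The ylide is a chain of three heavy atoms. C8 bears one hydrogen and is bonded to N1, N1 carries the formal positive charge, and C3 is a methylene end with the formal negative charge. On the alkene, C2 is a bare methylene end with two hydrogens. C6 bears one hydrogen and the methylseleno group, with the selenium bonded straight to that carbon. The ylide carries nothing but hydrogens on its carbons, so the one group that tells the two alkene carbons apart is the methylseleno group.

Each end of the ylide can reach either alkene carbon. That gives two ways of pairing the ends, and we write them both down. Path 1 pairs C8 with C2 and C3 with C6: `[CH:8]#[N+:1][CH2-:3].C[Se][CH:6]=[CH2:2]>>C[Se][C@H:6]1[CH2:3][N:1]=[CH:8][CH2:2]1`. The new bonds C8-C2 and C3-C6 close a ring, and the product is `C[Se][C@@H]1CC=NC1`. Path 2 swaps the partners: `[CH:8]#[N+:1][CH2-:3].C[Se][CH:6]=[CH2:2]>>C[Se][C@H:6]1[CH:8]=[N:1][CH2:3][CH2:2]1`. Here the new bonds are C8-C6 and C3-C2, and the product is `C[Se][C@H:6]1[CH:8]=[N:1][CH2:3][CH2:2]1`. Each drawn product is a five-membered ring holding one carbon-nitrogen double bond. In both paths the alkene bond C2-C6 drops to a single bond. The methylseleno carbon C6 ends up bonded to C3 in the product of path 1 and to C8 in the product of path 2.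

Now the forecast made from these structures alone. The forecaster reasoned that the seleno group would be a weak donor and would concentrate the occupied pi orbital of the alkene on C2. The forecaster pictured the ylide as bent and expected both of its frontier orbitals to sit on C3, which is probably mistaken, since the highest occupied orbital of a bent nitrile ylide is usually largest on the nitrile carbon, here C8. On the forecaster's premise, the main orbital pairing should then put C3 onto C2 and leave C8 to close onto C6. The forecaster argued that C3 would prefer the unsubstituted end of the alkene. Attack of C3 on C6 should cost orbital overlap and room. The forecaster expected that path 2 would have the lower barrier.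

Here the level is ωB97M-V/def2-TZVP//B3LYP-D3(BJ)/def2-SVP in the gas phase, energies are told in electronic energy and a barrier is measured from the separated molecules, save where something else is named. On the two barriers, the blind forecast that path 2 would have the lower barrier does not hold: the barrier in electronic energy above the separated molecules at ωB97M-V/def2-TZVP//B3LYP-D3(BJ)/def2-SVP in the gas phase on path 1, 6.3 kcal/mol, and that on path 2, 6.6 kcal/mol, are about the same.

We go to the saddle points and measure the forming bonds at each. C3-C6 at the transition state of path 1, 2.56 Å, is longer than C8-C2, 2.35 Å. Beside it we set the other path: C8-C6 at the transition state of path 2, 2.44 Å, and C3-C2, 2.43 Å, are about the same.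

Back to the energies for a moment, with both saddle points on the board. The barrier in electronic energy above the separated molecules at ωB97M-V/def2-TZVP//B3LYP-D3(BJ)/def2-SVP in the gas phase of path 2 and that of path 1 lie 0.3 kcal/mol apart, which counts as about the same. Path 1 and path 2 lie too close to name a winner.

We keep going with what the two saddle points show. Our next question is how far each new bond has come, and for that we fix our terms: the charges are IAO charges and the bond orders are of Wiberg's kind, in the IAO basis, at B3LYP-D3(BJ)/def2-SVP. At the transition state of path 1, C8-C2 and C3-C6 are about equally far along. The same question on the other path: at the transition state of path 2, C3-C2 and C8-C6 are about equally far along. As for where the saddle points sit along their paths, the transition state is early in both paths.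

We turn to the charges, starting with the two ylide carbons. The two paths are about the same in the charge on C8 and the charge on C3, all at the transition state. That leaves the two alkene carbons, and each path gets its own line on the board. Here we read C2 with a charge of -0.27 e at the transition state of path 1 and C6 with a charge of -0.32 e. On the next line we write C6 with a charge of -0.27 e at the transition state of path 2 and C2 with a charge of -0.31 e.

Now we look at the closed rings. The calculation finds a reaction energy on path 1 of -76.3 kcal/mol in electronic energy between the separate, relaxed molecules of the two sides at ωB97M-V/def2-TZVP//B3LYP-D3(BJ)/def2-SVP in the gas phase. Beside it stands a reaction energy on path 2 of -77.3 kcal/mol in electronic energy between the separate, relaxed molecules of the two sides at ωB97M-V/def2-TZVP//B3LYP-D3(BJ)/def2-SVP in the gas phase. One last line goes on the board: the barrier in electronic energy above the separated molecules at B3LYP-D3(BJ)/def2-SVP in the gas phase on path 1, 4.3 kcal/mol, and that on path 2, 4.6 kcal/mol, are about the same.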